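`CC[C:4](CC(F)F)([CH2:9]C)[S@:3](C)=[O:7]`

The forecaster thought first of the oxygen O7 on sulfur S3 and of H9 on C9, the neighbour of the sulfur-bearing carbon C4. The step as drawn is `CC[C:4](CC(F)F)([CH2:9]C)[S@:3](C)=[O:7]>>CC/[C:4](CC(F)F)=[CH:9]/C.C[S:3][OH:7]`. As drawn, from left to right, this step is a sulfoxide syn elimination. In that equation H9-O7 forms, H9-C9 breaks, C4-S3 breaks, S3-O7 drops to a single bond and C9-C4 rises to a double bond. The products are the alkene `C/C=C(/CC)CC(F)F` and `C[S:3][OH:7]`, and S3 keeps its methyl group.

The forecaster pictured one cyclic event with O7 taking H9 from C9. It reasoned that no charged intermediate would appear. The forecaster judged that the substituents would help rather than hinder. It reasoned that cleavage at a fully substituted carbon bearing two ethyl groups and a difluoroethyl arm would come readily. It expected the trisubstituted alkene to lower the barrier. The forecaster thought that removing a hydrogen from a secondary carbon would lower it as well. It assumed that the difluoro group would play little part. The forecaster expected C4-S3 to be stretched beyond its normal length at the transition state yet still unbroken. It expected H9 to stand roughly midway between C9 and O7. The forecaster reasoned that bond breaking and bond making would both be partly advanced, with neither dominating. It concluded that the transition state would be central.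

The calculation can now speak, and the hydrogen is the place to begin. The path opens with an H9-C9 distance of 1.10 Å at the reactant end of the path. The saddle point has an H9-C9 distance of 1.29 Å at the transition state. On the oxygen side, the path closes with an H9-O7 distance of 0.98 Å at the product end of the path. The optimised transition state carries an H9-O7 distance of 1.33 Å at the transition state. The forecast of 1.30 Å for H9-O7 proved 0.03 Å too short, which counts as a hit.

The carbon-sulfur bond comes next, and the path opens there with a C4-S3 distance of 1.92 Å at the reactant end of the path. The saddle point shows a C4-S3 distance of 2.54 Å at the transition state. As for this stretched bond, the forecast of 2.30 Å for C4-S3 proved 0.24 Å too short.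

Distances are one measure of the change, and bond orders are another. By bond order is meant the Wiberg bond order in the IAO basis, by charge the IAO charge, at B3LYP-D3(BJ)/def2-SVP. The computed transition state has an H9-C9 bond order of 0.52 at the transition state and an H9-O7 bond order of 0.37. Beside these stand a C4-S3 bond order of 0.34 and a C9-C4 bond order of 1.31. The bond order of H9-C9 at the transition state, 0.52, is larger than that of C4-S3, 0.34. Progress can be read bond by bond. H9-C9 has made 46% of its change in bond order at the transition state, and H9-O7 has made 43% of its change in bond order. At the transition state, H9-C9 and H9-O7 are about equally far along. Along the path H9-C9 and H9-O7 change together. For the carbon-sulfur bond, C4-S3 has made 57% of its change in bond order at the transition state. On average the three forming and breaking bonds stand at 48% of their change in bond order. The same structure has a synchronicity of 0.91 at the transition state. On the look of the saddle point, the blind forecast that the transition state would be central holds: the transition state is central.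

The charges on the sulfur and oxygen pair remain to be read. The path opens with S3 with a charge of 0.99 e at the reactant end of the path, and the saddle point has S3 with a charge of 0.58 e at the transition state. Its partner opens with O7 with a charge of -0.87 e at the reactant end of the path, and the saddle point has O7 with a charge of -0.70 e at the transition state.

The remaining question is how high the climb goes. The path has a single stage. What follows is electronic energy at PBE0-D3(BJ)/def2-TZVP on geometries from B3LYP-D3(BJ)/def2-SVP in the gas phase, with each barrier counted from the minimum at the reactant end of the path, wherever nothing else is named. Between the two ends, the calculation arrives at a reaction energy of 7.8 kcal/mol in electronic energy between the minima at the two ends of the path at PBE0-D3(BJ)/def2-TZVP//B3LYP-D3(BJ)/def2-SVP in the gas phase. Next come the continuum media. Going from the gas phase to a conductor-like polarizable continuum model of acetonitrile at B3LYP-D3(BJ)/def2-SVP, in electronic energy, raises the barrier, counted from the reactant at its lowest located minimum, by 1.6 kcal/mol. Going from the gas phase to the SMD (solvation model based on density) continuum model of toluene at B3LYP-D3(BJ)/def2-SVP, in electronic energy, moves the barrier, counted from the reactant at its lowest located minimum, by 0.2 kcal/mol: the two values count as about the same. The gas-phase barrier itself has been evaluated with several methods. With the saddle point and the minima on both sides kept as optimised at B3LYP-D3(BJ)/def2-SVP, the barrier in electronic energy above the minimum at the reactant end of the path in the gas phase comes to 18.1 kcal/mol at B3LYP-D3(BJ)/def2-SVP, 26.4 kcal/mol at M06-2X/6-31G(d), 23.7 kcal/mol at ωB97X-D/def2-SVP, 29.8 kcal/mol at ωB97X-D/def2-TZVP and 26.5 kcal/mol at PBE0-D3(BJ)/def2-TZVP. The blind forecast of 27.0 kcal/mol for the barrier in electronic energy above the minimum at the reactant end of the path at PBE0-D3(BJ)/def2-TZVP//B3LYP-D3(BJ)/def2-SVP in the gas phase proved 0.5 kcal/mol too high, which counts as a hit.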